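How far has each of the two new bonds come when this pair of molecules reaches its saddle point? Let us write the step on the board: `CC(=O)[C:9]#[N+:2][S-:3].C[C:5](c1ncco1)=[O:6]>>CC(=O)[C:9]1=[N:2][S:3][C@:5](C)(c2ncco2)[O:6]1`.

The step drawn here, read from left to right, is a 1,3-dipolar cycloaddition of a nitrile sulfide to a carbonyl group.

Partner A is `CC(=O)[C:9]#[N+:2][S-:3]`, which bears N2, S3 and C9, and partner B is `C[C:5](=[O:6])c1ncco1`, which bears C5 and O6.

We start by reading the drawing. In partner A, C9 is triple-bonded to N2, and a carbonyl group carrying a methyl group stands next to C9. N2 holds the formal positive charge and S3, at the far end of the chain, the formal negative one. In partner B, C5 is double-bonded to O6 and carries a methyl group and a five-membered ring with nitrogen and oxygen in it.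

Two bonds form: O6 joins C9, and S3 joins C5. We name them C9-O6 and S3-C5. In the drawing, O6-C5 drops to a single bond and C9-N2 goes from triple to double. The product is a five-membered ring.

That leaves us with several open questions. Which of the new bonds has come further at the saddle point? Which partner gives electrons? What does it cost to bend each partner into shape? And how high is the climb?

We go to the saddle point, which has a single imaginary frequency of 366i cm-1. The forming bonds there show lengths of 1.88 Å for C9-O6 and 2.68 Å for S3-C5 at the transition state. The finished ring has a C9-O6 distance of 1.37 Å at the product end of the path and an S3-C5 distance of 1.91 Å.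

To judge progress we need a yardstick: by bond order is meant the Wiberg bond order in the IAO basis, by charge the IAO charge, at B3LYP-D3(BJ)/def2-SVP. The calculation finds a bond order of 0.36 for C9-O6 at the transition state and a bond order of 0.28 for S3-C5. The two drawn multiple bonds stand at a bond order of 2.13 for C9-N2 and a bond order of 1.47 for O6-C5. Scaled against the whole change, C9-O6 stands at 35% of its change in bond order, and S3-C5 stands at 32% of its change in bond order. So our opening question has its answer: C9-O6 and S3-C5 are about equally far along at the transition state, with a synchronicity of 0.95 at the transition state. Placing the point on the path, the transition state is early, and along the path the bonds change in one stage.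

Now the electrons. Partner A has given up 0.08 e of charge at the transition state, and partner B has taken up 0.08 e of charge at the transition state. On the orbital side, the gap from the HOMO of partner A to the LUMO of partner B at B3LYP-D3(BJ)/def2-SVP, 4.6 eV, and the gap from the HOMO of partner B to the LUMO of partner A at B3LYP-D3(BJ)/def2-SVP, 4.5 eV, are about the same.

Now the energies. The setting, unless another is named: electronic energy, ωB97M-V/def2-TZVP//B3LYP-D3(BJ)/def2-SVP, the gas phase, with a barrier measured from the separated molecules.

What does the bending cost? The electronic distortion energy of partner A at B3LYP-D3(BJ)/def2-SVP in the gas phase, 18.7 kcal/mol, is larger than that of partner B, 5.6 kcal/mol. Next comes an electronic interaction energy of -24.0 kcal/mol between the two distorted partners at the transition state at B3LYP-D3(BJ)/def2-SVP in the gas phase.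

How high is the saddle point itself? Keeping the structures of the saddle point and of the minima on both sides as B3LYP-D3(BJ)/def2-SVP gave them, the barrier in electronic energy above the separated molecules in the gas phase is 4.6 kcal/mol at B3LYP-D3(BJ)/def2-TZVP, 3.5 kcal/mol at PBE0-D3(BJ)/def2-TZVP and 4.4 kcal/mol at ωB97M-V/def2-TZVP.

And where does the step end? The five-membered ring lies at the close of the path, with a -39.9 kcal/mol reaction energy in electronic energy between the separate, relaxed molecules of the two sides at ωB97M-V/def2-TZVP//B3LYP-D3(BJ)/def2-SVP in the gas phase.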